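`C[C:3](=O)[O:1]/[CH:7]=[C:9](/C(F)(F)F)[C:8](C)=[O:4]>>C[C:3](=O)[O:4]/[C:8](C)=[C:9](/C(F)(F)F)[CH:7]=[O:1]`

`C[C:3](=O)[O:1]/[CH:7]=[C:9](/CC#N)[C:8](C)=[O:4]>>C[C:3](=O)[O:4]/[C:8](C)=[C:9](/CC#N)[CH:7]=[O:1]`

Read from left to right, both reactions drawn here are of one class: each is a 1,5-shift of an acyl group between the two oxygens of an enol ester of a 1,3-dicarbonyl compound.

The single change between the two structures is the group on C9: a trifluoromethyl group in the trifluoromethyl member, a cyanomethyl group in the cyanomethyl member. All other atoms are common to both. Each reactant carries an acetyl group, with its carbonyl carbon C3, on the enol oxygen O1. O1 is bonded to C7, which bears one hydrogen and is double-bonded to C9. C9 also carries the ketone carbon C8, which holds a methyl group and the carbonyl oxygen O4. In both members the new bond O4-C3 forms and O1-C3 breaks. The acetyl group passes from O1 to O4. C7-O1 rises to a double bond, O4-C8 drops to a single bond, C9-C7 drops to a single bond, and C8-C9 rises to a double bond. The varied group sits on C9, which is next to C7 and C8 and neither forms nor breaks a bond in the shift; the atoms of the group itself take part in no bond change. Each product is an enol acetate at O4 and C8, and C7 is now an aldehyde carbon with O1 as its carbonyl oxygen.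

Either member's barrier starts from the reactant at its lowest located minimum; both kinds of energy are computed on one set of geometries, optimised at B3LYP-D3(BJ)/def2-SVP, with the harmonic frequencies from there; the barriers are given at B3LYP-D3(BJ)/def2-SVP, in the gas phase, all of them; which barrier is the lower is said only for gaps over 1.0 kcal/mol; for the free energies every molecule counts as an ideal gas at 1 atm and 298.15 K. In electronic energy, the trifluoromethyl member has a barrier of 12.4 kcal/mol and the cyanomethyl member one of 18.0 kcal/mol, a gap of 5.6 kcal/mol with the trifluoromethyl member as the lower. For the trifluoromethyl member the barrier in free energy is 13.5 kcal/mol, for the cyanomethyl member it is 18.7 kcal/mol; the gap is 5.2 kcal/mol, and the lower barrier is the trifluoromethyl member's. Going from electronic energy to free energy, the barrier of the trifluoromethyl member moves by +1.1 kcal/mol, that of the cyanomethyl member by +0.7 kcal/mol; the cyanomethyl member's barrier less the trifluoromethyl member's makes a gap of +5.6 kcal/mol before the change and of +5.2 kcal/mol after, a move of 0.4 kcal/mol. Over 311 counted pairs, made of 235 reactions of this class, barriers move by 0.6 kcal/mol in the median, gaps by 0.4 kcal/mol, each taken without its sign; in eight of ten pairs the gap moves by 0.7 kcal/mol at most; among the 175 pairs with a called gap in electronic energy the order is the same in free energy for 148, the other way round for none and too close to call for 27; this pair is among those counted. If a further pair of this class is in question, the gap in electronic energy carries over to free energy as it is, within 0.7 kcal/mol in eight cases of ten; the barriers themselves move somewhat further: 0.6 kcal/mol in the median against 0.4 kcal/mol, less than twice as far; the 0.7 kcal/mol comes from the spread of the gaps' moves and says nothing of the error of the harmonic treatment. This pair's own move of the gap, 0.4 kcal/mol, lies within the 0.7 kcal/mol that covers eight cases of ten; the pair's order holds: the trifluoromethyl member has the lower barrier in electronic energy and in free energy.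

How often such an estimate holds was counted on some computed cases of the class; for further cases it may hold less often.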